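Student: How close can someone get to the barrier and the transition-state geometry of this rearrangement from the drawing alone?

Tutor: Let us begin with what the forecaster had to go on. It saw the reactant `c1ccc(O[C@H:2]([CH2:5][CH:7]=[CH2:1])[CH:9]=[CH2:6])cc1`, the product `c1ccc(O/[CH:2]=[CH:9]/[CH2:6][CH2:1][CH:7]=[CH2:5])cc1`, the list of bonds that change, and the method to be used. It saw no energy, no length and no bond order from the calculation.

The drawn structures already say a good deal. C2 carries the phenoxy oxygen, a vinyl group made of C9 and C6, and an allyl chain made of C5, C7 and C1. C1-C6 forms between the two terminal alkene carbons. C5-C2 breaks. In the product C2 is an alkene carbon joined to C9 and still attached to oxygen, C6-C9 and C1-C7 have dropped to single bonds, and the far end of the chain holds a terminal alkene between C7 and C5. The reacting atoms form a ring of six atoms at the transition state, in a chair shape.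

Now the reasoning. The forecaster reasoned that the oxygen on C2 would stabilise whatever character develops there as the bond to C5 loosens. It thought that the oxygen would also profit from ending up on a developing alkene carbon. Both effects were expected to bring the barrier below that of an unsubstituted diene, and a product expected to lie under the reactant should trim it further. The forecaster argued that the same stabilisation would stretch the breaking bond further, while the forming bond between the unsubstituted ends should stay shorter. It pictured both bonds as roughly midway in their change, so it expected a central transition state.

Then comes the geometry of the optimised saddle point. For the new bond the calculation finds a C1-C6 distance of 2.15 Å at the transition state. The forecast of 2.05 Å for C1-C6 came out 0.10 Å too short, which counts as a hit. The bond that is being given up shows a C5-C2 distance of 2.10 Å. On this second length, the forecast of 2.15 Å for C5-C2 came out 0.05 Å too long, which counts as a hit.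

To ask how far the two bonds have come we need a convention: the charges are IAO charges and the bond orders are of Wiberg's kind, in the IAO basis, at B3LYP-D3(BJ)/def2-SVP. By that count, C1-C6 stands at 43% of its change in bond order at the transition state, and C5-C2 stands at 53% of its change in bond order. The optimised structure also has a synchronicity of 0.89 at the transition state. As to where the saddle point lies along the path, the blind forecast that the transition state would be central holds: the saddle point is central.

The height is left. A word on conventions before it: energies are given in electronic energy at ωB97M-V/def2-TZVP//B3LYP-D3(BJ)/def2-SVP in the gas phase, unless something else is named, and a barrier is counted from the minimum at the reactant end of the path. The two ends of the path are separated by a reaction energy in electronic energy between the minima at the two ends of the path at ωB97M-V/def2-TZVP//B3LYP-D3(BJ)/def2-SVP in the gas phase that comes to -2.3 kcal/mol. The climb itself comes out as a barrier in electronic energy above the minimum at the reactant end of the path at ωB97M-V/def2-TZVP//B3LYP-D3(BJ)/def2-SVP in the gas phase that comes to 37.9 kcal/mol. Concerning that height, the blind forecast of 29.0 kcal/mol for the barrier in electronic energy above the minimum at the reactant end of the path at ωB97M-V/def2-TZVP//B3LYP-D3(BJ)/def2-SVP in the gas phase came out 8.9 kcal/mol too low.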